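`CC(=O)[C@H:1]1[CH:6]=[CH:4][CH2:7][S@:5](=O)[O:3]1`

At the reactant end of the path stands one ring of six atoms: C1, C6, C4, C7, S5 and O3 in turn. C1 carries the acetyl group and is joined to O3. C7 is a methylene carbon joined to S5, S5 bears one further oxygen, and C6 and C4 share the ring's double bond. The reaction as drawn is `CC(=O)[C@H:1]1[CH:6]=[CH:4][CH2:7][S@:5](=O)[O:3]1>>CC(=O)/[CH:1]=[CH:6]\[CH:4]=[CH2:7].O=[S:5]=[O:3]`.

The step drawn here, read from left to right, is a retro-hetero-Diels-Alder loss of sulfur dioxide from a sultine to a diene.

Read across the arrow, two bonds break, C7-S5 and C1-O3. C6-C1 rises to a double bond, C7-C4 rises to a double bond, and C4-C6 drops to a single bond. On the right of the arrow the four carbons C1, C6, C4 and C7 form an open chain, the diene `[CH2:7]=[CH:4]/[CH:6]=[CH:1]\C(C)=O`, with the acetyl group on C1 and a methylene end at C7. S5 keeps its further oxygen, and O3-S5 rises to a double bond in the second product, `O=S=O`.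

The two bonds to watch along the path are C7-S5 and C1-O3, each tying the carbon chain to the part that leaves as sulfur dioxide. Unless something else is named, an energy here is an electronic energy at B3LYP-D3(BJ)/def2-SVP in the gas phase, and a barrier is counted from the minimum at the reactant end of the path. Bond orders are Wiberg bond orders in the IAO basis. 1% into the stretch of the path in which the bonds change, the electronic energy at B3LYP-D3(BJ)/def2-SVP in the gas phase stands at 5.6 kcal/mol above the minimum at the reactant end of the path; C7-S5 is 1.88 Å long (bond order 0.81), C1-O3 is 1.46 Å long (0.89).

Where does the transition state lie on this path? The transition state lies at 45% of the stretch of the path in which the bonds change. The reacting atoms there form a ring of six atoms, and the shape is endo. It is also s-cis: the non-reacting carbonyl group on C1 has its oxygen on the same side of its bond to C1 as the forming double bond C6-C1.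

How far have the bond changes come at the transition state? Judged by how far the bond changes have come at the transition state, 55% on average (under 40% early, over 60% late), the transition state is central; the per cent of the stretch says where it lies on the way, which is another measure. Along the path the bonds change in one stage.

How high does the transition state stand? The calculation gives a barrier in electronic energy above the minimum at the reactant end of the path at B3LYP-D3(BJ)/def2-SVP in the gas phase that comes to 22.1 kcal/mol. Beside it stands a barrier in electronic energy above the minimum at the reactant end of the path at ωB97M-V/def2-TZVP//B3LYP-D3(BJ)/def2-SVP in the gas phase that comes to 28.2 kcal/mol.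

The next place to look at C7-S5 and C1-O3 lies on the product side of the transition state. 50% into the stretch of the path in which the bonds change, the electronic energy at B3LYP-D3(BJ)/def2-SVP in the gas phase stands at 21.9 kcal/mol above the minimum at the reactant end of the path; C7-S5 is 2.25 Å long (bond order 0.40), C1-O3 is 2.06 Å long (0.30). The point at 50% of that stretch is not the path's end: its energy stands 14.5 kcal/mol above the minimum at the product end of the path. The step as a whole has a reaction energy in electronic energy between the minima at the two ends of the path at B3LYP-D3(BJ)/def2-SVP in the gas phase that comes to 7.4 kcal/mol.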